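Which bonds have to be made and broken in `COC(=O)[C:3](/[CH:9]=[CH:7]/C1OCCO1)=[N+:5]=[N-:4]>>COC(=O)[C:3]1=[CH:9][C@H:7](C2OCCO2)[N:4]=[N:5]1`? One bond forms: C7-N4, between the outer nitrogen of the diazo group and the alkene carbon that bears the dioxolane ring. As drawn, no bond breaks. Elsewhere the bond order changes: C7-C9 and C3-N5 drop to single bonds, and C9-C3 rises to a double bond.

What does the reactant bring to this? C3 carries three things: the methyl ester group, the diazo nitrogens N5 and N4, and the alkene carbon C9. The diazo group is drawn with a formal plus on N5 and a formal minus on N4. C9 holds one hydrogen and a double bond to C7. C7 holds one hydrogen and the dioxolane ring, attached through the carbon between the two ring oxygens. The alkene is drawn with C3 and the dioxolane ring on opposite sides.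

Where does the new ring come from? Read along the chain N4, N5, C3, C9, C7: it holds five atoms, and C7-N4 joins its two ends, so a five-membered ring closes.

What does the product look like as drawn? N5 stays attached to C3, and N4 now stands on C7, so the two nitrogens lie side by side in the ring. Both are drawn neutral, with a double bond between them. C7 ends as a tetrahedral centre with four different neighbours: hydrogen, the dioxolane ring, C9 and N4. The product is drawn as one enantiomer.

Which groups stay outside the change? The methyl ester group remains on C3 and the dioxolane ring remains on C7, and none of their own bonds stands among those that change.

What does closing the ring cost?

Each number in a solvent rests on single points at the gas-phase geometries, in electronic energy at B3LYP-D3(BJ)/def2-SVP, and is set against the gas phase; the barrier is counted from the minimum at the reactant end of the path; up to 0.5 kcal/mol counts as about the same. The calculation gives this ring closure a barrier of 29.8 kcal/mol in the gas phase. The conductor-like model lowers the barrier by 0.7 kcal/mol in acetonitrile and lowers it by 0.5 kcal/mol in toluene: the second counts as about the same as in the gas phase. SMD lowers the barrier by 1.4 kcal/mol in acetonitrile and lowers it by 0.8 kcal/mol in toluene. The two continuum models part most for acetonitrile: SMD gives a barrier 0.7 kcal/mol lower than the conductor-like model.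

By charge is meant the IAO charge. The labelled atoms are C3, C9 and C7 of the carbon chain and N5 and N4 of the diazo group; at them C7-N4 forms, C9-C3 rises to a double bond and C7-C9 and C3-N5 drop to single bonds, while N5-N4 is drawn as a double bond in both structures. At the transition state the labelled atoms bear 0.33 e less charge, signs aside, than at the reactant end of the path. Take 100 steps computed alike whose labelled atoms bear over 0.10 e less charge, signs aside, at the transition state: acetonitrile in the conductor-like model lowers the barrier in 31 of them, leaves it about the same in 35 and raises it in 34; this step is among the 31 with the lower barrier; in SMD acetonitrile lowers this step's barrier.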